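In `ClC=[C:6]=[O:9].O=[C:8]=[CH:1]C(F)(F)F>>O=[C:8]1[O:9]/[C:6](=C\Cl)[C@H:1]1C(F)(F)F`, a chlorine sits next to the reacting carbon C6, and a trifluoromethyl group sits on the reacting carbon C1.

As drawn, from left to right, this step is a [2+2] cycloaddition of two ketenes to a 4-alkylidene beta-lactone (the diketene type).

What are the two molecules on the left? In `ClC=[C:6]=[O:9]`, C6 is the central ketene carbon, double-bonded to O9 and to a carbon bearing the chlorine and a hydrogen. In `O=[C:8]=[CH:1]C(F)(F)F`, C8 is the central ketene carbon, double-bonded to its own oxygen and to C1, which bears a hydrogen and the trifluoromethyl group.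

What stands on the right? The product `O=[C:8]1[O:9]/[C:6](=C\Cl)[C@H:1]1C(F)(F)F` is one molecule with a ring of four atoms: C1, C6, O9 and C8.

Which bonds are new? Two bonds form: C1-C6 and C8-O9.

Which bonds are gone? No bond breaks. C1-C8 drops to a single bond, and C6-O9 drops to a single bond.

What sits at the reacting atoms in the product? C1 is a stereocentre bearing a hydrogen and the trifluoromethyl group. C6 has an exocyclic double bond to the chlorine-bearing carbon, with its geometry drawn. C8 is a carbonyl carbon bonded to the ring oxygen O9.

A reaction energy is the difference between the separate, relaxed molecules of the two sides; one set of geometries, optimised at B3LYP-D3(BJ)/def2-SVP, serves both levels; the comparison is of electronic energies in the gas phase.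

From M06-2X/def2-TZVP to ωB97M-V/def2-TZVP this step's reaction energy goes from -30.7 kcal/mol to -31.9 kcal/mol; the shift is -1.2 kcal/mol.

Among the 134 steps counted for this class, the same change of level shifts the reaction energy by -1.9 kcal/mol in the median, by -2.5 kcal/mol to -1.3 kcal/mol in eight of ten; not among those counted, this step lies over that span.

With a further step of this class in hand, the reaction energy at ωB97M-V/def2-TZVP is estimated as the one at M06-2X/def2-TZVP less 1.9 kcal/mol, give or take 0.6 kcal/mol (how far the span above reaches from its median); the margin tells how well the one level can stand in for the other in this class, not how accurate either is.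

Applied to this step, the rule turns -30.7 kcal/mol into -32.6 kcal/mol (less 1.9 kcal/mol); the calculation at ωB97M-V/def2-TZVP has -31.9 kcal/mol; the difference, 0.7 kcal/mol, is outside the margin.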